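`Cl[C:4]([CH:1]=[CH2:5])=[CH2:6].O=C/[CH:8]=[CH:9]/C(F)(F)F`

Chlorine sits on C4 of the diene `[CH2:5]=[CH:1][C:4](=[CH2:6])Cl`, and C4 is bonded to the methylene end C6 and to C1, which carries the other methylene end, C5. The alkene `O=C/[CH:8]=[CH:9]/C(F)(F)F` has its double bond between C8 and C9, with the aldehyde group on C8 and the trifluoromethyl group on C9. Written with labels, the endo para path is `Cl[C:4]([CH:1]=[CH2:5])=[CH2:6].O=C/[CH:8]=[CH:9]/C(F)(F)F>>O=C[C@@H:8]1[CH2:5][CH:1]=[C:4](Cl)[CH2:6][C@H:9]1C(F)(F)F`.

Every path makes two new carbon-carbon bonds and closes a six-membered ring. Four old bonds change in the same way each time: C1-C4 rises to a double bond, while C5-C1, C4-C6 and C8-C9 each drop to a single bond. The fork lies in which ends meet. The para paths form C5-C8 and C6-C9 and give `O=C[C@@H:8]1[CH2:5][CH:1]=[C:4](Cl)[CH2:6][C@H:9]1C(F)(F)F`. The meta paths form C5-C9 and C6-C8 and give a product drawn as `O=C[C@H]1CC(Cl)=CC[C@@H]1C(F)(F)F` on the endo path and `O=C[C@@H]1CC(Cl)=CC[C@H]1C(F)(F)F` on the exo path. These are mirror images, and each meta path gives both. Each pair comes as an endo and an exo path, four paths in all, and in all four transition states the aldehyde carbonyl group is s-cis to the reacting double bond beside it.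

The forecaster reasoned that C9 would be the best accepting end of the alkene. It thought that the chlorine on C4 would feed electron density most strongly into C6. The forecaster argued that the para paths would match these two ends, and that the meta paths should pair C6 with the less electrophilic C8. The forecaster expected that this regiochemical gap would be small. It reasoned that the endo paths would keep a carbonyl interaction with the diene, and that the exo paths would give it up. The forecaster expected that the barriers would increase in the order endo para path, exo para path, endo meta path, exo meta path.

Conventions for all the numbers: the level is ωB97M-V/def2-TZVP//B3LYP-D3(BJ)/def2-SVP in the gas phase and the energies are given in electronic energy, unless something else is named; a barrier is counted from the separated molecules. Turning to the four barriers: the blind forecast that the barriers would rise in the order the endo para path, the exo para path, the endo meta path and the exo meta path stays open: the calculation does not settle it: in rising order of the barrier in electronic energy above the separated molecules at ωB97M-V/def2-TZVP//B3LYP-D3(BJ)/def2-SVP in the gas phase: the endo meta path, 14.3 kcal/mol, and the endo para path, 14.5 kcal/mol, and the exo meta path, 14.7 kcal/mol, and the exo para path, 14.7 kcal/mol, about the same.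

Set the two endo paths side by side: the barrier in electronic energy above the separated molecules at ωB97M-V/def2-TZVP//B3LYP-D3(BJ)/def2-SVP in the gas phase of the endo meta path and that of the endo para path lie 0.2 kcal/mol apart, which counts as about the same. The endo meta path and the endo para path lie too close to name a winner. Across the series the calculation has a range of 0.4 kcal/mol between the lowest and the highest value of the barrier in electronic energy above the separated molecules at ωB97M-V/def2-TZVP//B3LYP-D3(BJ)/def2-SVP in the gas phase in the series.

Now the saddle points. A note on the bond language: the bond orders are of Wiberg's kind, in the IAO basis and the charges are IAO charges, at B3LYP-D3(BJ)/def2-SVP. The transition state is early in all four paths. Start with the para side, where C6-C9 at the transition state of the endo para path, 2.13 Å, is shorter than C5-C8, 2.51 Å. Here C6-C9 is further along than C5-C8 at the transition state of the endo para path. The exo partner goes the same way in its labels: C6-C9 at the transition state of the exo para path, 2.09 Å, is shorter than C5-C8, 2.56 Å, and C6-C9 is further along than C5-C8 at the transition state of the exo para path. On the meta side there are two distances to note for each path. C6-C8 at the transition state of the endo meta path, 2.44 Å, is longer than C5-C9, 2.16 Å. C5-C9 at the transition state of the exo meta path, 2.13 Å, is shorter than C6-C8, 2.47 Å.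

One more set of barriers belongs in these notes, path by path. There is a barrier on the endo para path of 6.8 kcal/mol in electronic energy above the separated molecules at B3LYP-D3(BJ)/def2-SVP in the gas phase. Next comes a barrier on the exo para path of 6.7 kcal/mol in electronic energy above the separated molecules at B3LYP-D3(BJ)/def2-SVP in the gas phase. Then come a barrier on the endo meta path of 6.8 kcal/mol in electronic energy above the separated molecules at B3LYP-D3(BJ)/def2-SVP in the gas phase and a barrier on the exo meta path of 7.3 kcal/mol in electronic energy above the separated molecules at B3LYP-D3(BJ)/def2-SVP in the gas phase.

On the product side, in rising order of the reaction energy in electronic energy between the separate, relaxed molecules of the two sides at ωB97M-V/def2-TZVP//B3LYP-D3(BJ)/def2-SVP in the gas phase: the endo meta path, -50.6 kcal/mol, and the endo para path, -50.6 kcal/mol, and the exo meta path, -50.6 kcal/mol, and the exo para path, -50.6 kcal/mol, about the same.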